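`C[C:7](=[CH2:1])[CH2:9]/[CH:3]=[CH:5]/O`

Six atoms make up the ring in which the bonds change at the saddle point: C1, C7, C9, C3, C5 and H5. The reactant `C[C:7](=[CH2:1])[CH2:9]/[CH:3]=[CH:5]/O` carries a terminal methylene group, C1, on C7, and a methylene bridge, C9, that links C7 to the vinyl carbon C3. The neighbour of C3 is C5, which bears the hydroxyl group and H5. In the products `[CH2:9]=[C:7](C)[CH3:1]` and `[CH:3]#[C:5]O` the hydrogen has changed its carbon. C1-H5 forms and H5-C5 breaks. C9-C3 breaks, and with that the chain falls into two molecules. C1-C7 drops to a single bond, C7-C9 rises to a double bond, and C3-C5 rises to a triple bond. The whole step reads `C[C:7](=[CH2:1])[CH2:9]/[CH:3]=[CH:5]/O>>C[C:7]([CH3:1])=[CH2:9].O[C:5]#[CH:3]`.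

The saddle point and the minima on both sides of it were optimised at B3LYP-D3(BJ)/def2-SVP in the gas phase; the other levels enter as single points on those geometries. On conventions: unless something else is named, an energy here is an electronic energy at B3LYP-D3(BJ)/def2-SVP in the gas phase, and a barrier is counted from the minimum at the reactant end of the path. Two questions are open. How much does the barrier of this step move when the level is changed? And what part does the dispersion term have in the number?

The dispersion term comes first: at B3LYP-D3(BJ)/def2-SVP, in electronic energy, the D3(BJ) dispersion term moves the barrier, counted from the minimum at the reactant end of the path, by 0.6 kcal/mol, which counts as about the same. For the next level, the calculation gives that going from B3LYP-D3(BJ)/def2-SVP to M06-2X/def2-TZVP//B3LYP-D3(BJ)/def2-SVP, in electronic energy in the gas phase, raises the barrier, counted from the minimum at the reactant end of the path, by 2.9 kcal/mol. For the remaining level, it gives that going from B3LYP-D3(BJ)/def2-SVP to ωB97M-V/def2-TZVP//B3LYP-D3(BJ)/def2-SVP, in electronic energy in the gas phase, raises the barrier, counted from the minimum at the reactant end of the path, by 4.6 kcal/mol.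

These shifts say nothing on which value is the right one; they describe these levels at this one saddle point. As for the barriers themselves, the calculation gives that with the saddle point and the minima on both sides kept as optimised at B3LYP-D3(BJ)/def2-SVP, the barrier in electronic energy above the minimum at the reactant end of the path in the gas phase comes to 76.4 kcal/mol at B3LYP-D3(BJ)/def2-SVP, 77.0 kcal/mol at B3LYP/def2-SVP, 79.3 kcal/mol at M06-2X/def2-TZVP and 81.0 kcal/mol at ωB97M-V/def2-TZVP.

The reaction energies are taken in the same order of levels. The geometry's own level gives a 45.2 kcal/mol reaction energy in electronic energy between the minima at the two ends of the path at B3LYP-D3(BJ)/def2-SVP in the gas phase. Leaving out the dispersion term gives a 43.0 kcal/mol reaction energy in electronic energy between the minima at the two ends of the path at B3LYP/def2-SVP//B3LYP-D3(BJ)/def2-SVP in the gas phase. The calculation then gives a 41.6 kcal/mol reaction energy in electronic energy between the minima at the two ends of the path at M06-2X/def2-TZVP//B3LYP-D3(BJ)/def2-SVP in the gas phase. The series closes with a 43.2 kcal/mol reaction energy in electronic energy between the minima at the two ends of the path at ωB97M-V/def2-TZVP//B3LYP-D3(BJ)/def2-SVP in the gas phase.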